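Start with the groups on the reacting atoms, as drawn: `O=c1o[cH:2][cH:6][cH:3][c:9]1F.c1coc([C:8]#[CH:7])n1>>O=C1O[C@@H:2]2[CH:6]=[CH:3][C@@:9]1(F)[C:8](c1ncco1)=[CH:7]2`. The step drawn here, read from left to right, is a Diels-Alder reaction of a 2-pyrone with an alkyne. What do you see on the pyrone? It is a six-membered ring of five carbons and one oxygen, with the ring ester group built into it. C9 carries a fluorine and stands next to the carbonyl carbon of that ester group, while C2 carries a hydrogen and is bonded to the ring oxygen. And on the alkyne? C7 is the terminal carbon and carries a hydrogen, and C8 carries an oxazole ring, attached through the ring carbon that lies between its oxygen and its nitrogen. Now look at the right-hand side, a bicyclic lactone. C2 and C9 are its two bridgeheads, joined by three bridges of two atoms each: C6 and C3, then C7 and C8, then the ring oxygen and the carbonyl carbon. Which bonds are new? C9-C8 forms, and C2-C7 forms. Each new bond joins an alkyne carbon to a pyrone carbon. What happens to the bonds between the reacting atoms? C8-C7, a triple bond in the alkyne, drops to a double bond. In the pyrone ring, C3-C6 rises to a double bond, while C9-C3 and C6-C2 each drop to a single bond. Which bonds are gone altogether? None: every pair of atoms bonded on the left is still bonded on the right. Reaction energies are differences between the separate, relaxed molecules of the two sides; both levels are run on one set of geometries, from B3LYP-D3(BJ)/def2-SVP; electronic energies in the gas phase are used throughout. At B3LYP-D3(BJ)/def2-SVP this step's reaction energy is -39.8 kcal/mol; at ωB97M-V/def2-TZVP it is -41.7 kcal/mol: a shift of -1.9 kcal/mol. For this class (389 counted steps), shifts run from -3.2 kcal/mol to -1.2 kcal/mol in eight cases of ten, with a median of -2.1 kcal/mol; this step, one of those counted, lies inside that span. On a further step of the class, the class's rule gives that step's reaction energy at ωB97M-V/def2-TZVP as the one at B3LYP-D3(BJ)/def2-SVP less 2.1 kcal/mol, with a margin of 1.1 kcal/mol, as far as that span reaches from the median; what the margin covers is the shift's spread among the counted steps, not the error of either level. On this step: -39.8 kcal/mol less 2.1 kcal/mol gives -41.9 kcal/mol; at ωB97M-V/def2-TZVP the calculation gives -41.7 kcal/mol; the two values lie 0.2 kcal/mol apart, inside the margin.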